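On seeing `c1(-c2s[c:2]([cH:1]n2)-[c:9]2c(C)nc(-c3ccc4ccccc4c3)s2)cnccc1.[CH3:4]>>c1(nc([c:9]([C:2]2SC(c3cccnc3)=N[C@H:1]2[CH3:4])s1)C)-c1cc2c(cc1)cccc2`, the forecaster thought of a methyl radical adding to a ring carbon of a heteroaromatic ring.

As drawn, the step is an attack of a small carbon radical at a ring carbon of a five-membered aromatic ring.

C4 is the carbon of the methyl radical. C1 bears hydrogen and stands in the five-membered ring between the ring nitrogen and C2. C2 carries the ring sulfur and the bond to C9, which belongs to the second five-membered ring. The one bond that forms is C1-C4. In the product C1 carries both hydrogen and the methyl group, and C2-C1 falls to a single bond.

The forecaster reasoned that addition should cost the ring its aromatic character, but it reasoned that this ring should pay a smaller penalty than a benzene ring. The forecaster thought the new radical at C2 should be well stabilised by the adjacent sulfur and by delocalisation into the neighbouring thiazole ring. It concluded that the step should be clearly exothermic, and it reasoned that this driving force should pull the barrier below that for methyl addition to a plain arene. It judged polar effects from the ring nitrogen to be small, since the methyl radical should be nearly neutral in polarity. The forecaster assumed that attack at C1 would meet little resistance, with only hydrogen on that carbon. It pictured the two linked rings as close to planar, which should favour delocalisation in the transition state. The forecaster reasoned that a clearly exothermic step should have an early transition state, with the forming C1-C4 bond long. It guessed one figure for the barrier and one for that length.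

What the step costs is the next question. For the energies, the measure is gas-phase electronic energy, from the isolated molecules.

OrbMol v2 (a neural network potential) yielded both energies and geometries.

For the whole step there is a -30.8 kcal/mol reaction energy between the isolated, relaxed molecules of the two sides. The computation shows a barrier that comes to 5.9 kcal/mol. The blind guess of 7.0 kcal/mol for the barrier lies 1.1 kcal/mol over the calculated value. The path began from one starting conformer.

Now the bonds around the attacked carbon. The optimised structures have C2-C1 measuring 1.36 Å at the reactant end, C2-C1 measuring 1.39 Å at the saddle point and C2-C1 measuring 1.51 Å at the path's end. The link between the two rings comes with a C9-C2 distance of 1.46 Å at the start of the path, C9-C2 measuring 1.44 Å at the saddle point and C9-C2 measuring 1.38 Å at the path's end. For the new bond itself, the calculation yields a C1-C4 length of 1.53 Å at the product end of the path and C1-C4 measuring 2.27 Å in the transition state. The forecast of 2.31 Å for C1-C4 is 0.04 Å longer than the calculated value. The potential was trained to match ωB97M-V in def2-TZVPD. A fit to DFT on like steps raised the energy of the separated reactants by four tenths of a kcal/mol.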